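The bonds to track in `O=[C:4]1[CH2:2][C:1](Cl)=[CH:6][CH2:3][O:5]1>>O=[C:4]=[O:5].Cl[C:1](=[CH2:2])[CH:6]=[CH2:3]` are C2-C4 and C3-O5, the two that break. No new bond appears between atoms that were apart in the reactant. As drawn, from left to right, this step is a retro-hetero-Diels-Alder loss of carbon dioxide from a 3,6-dihydro-2-pyranone to a diene.

Start with the reactant, `O=[C:4]1[CH2:2][C:1](Cl)=[CH:6][CH2:3][O:5]1`. It is a six-membered ring of five carbons and one oxygen, and going round it gives C4, C2, C1, C6, C3, O5 and back to C4. C4 is the carbonyl carbon of a cyclic ester: it has a double bond to the unlabelled carbonyl oxygen and a single bond to O5. C2 is a methylene between C4 and C1. C1 carries the chlorine and has a double bond to C6. C6 carries one hydrogen. C3 is a methylene between C6 and O5.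

Cut C2-C4 and C3-O5 and the ring comes apart into two molecules. One is C4 with O5 and the carbonyl oxygen, which is carbon dioxide, `O=C=O`. The other is the chain C2, C1, C6, C3, which is the diene `C=CC(=C)Cl`.

Now the bookkeeping for the bonds that stay. O5-C4 rises to a double bond, giving the second carbon-oxygen double bond of carbon dioxide. C2-C1 rises to a double bond. C6-C3 rises to a double bond. C1-C6 drops to a single bond. That makes six bonds changing in this one step: two break and four change order.

Next, what sits on the reacting atoms. C1 keeps its chlorine, and the carbon-chlorine bond is on neither side of the bookkeeping. Chlorine is the one substituent on the four-carbon chain other than hydrogen. C2 and C3 each keep their two hydrogens and become the two methylene ends of the diene. C6 keeps its hydrogen. C2 has the chlorine-bearing C1 as its neighbour, while the neighbour of C3 is C6, which carries hydrogen. The two breaking bonds are also of different kinds: C2-C4 is a carbon-carbon bond and C3-O5 is a carbon-oxygen bond.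

At B3LYP-D3(BJ)/def2-SVP in the gas phase: electronic energies, counted from the minimum at the reactant end of the path; a bond's progress is the share made of its change in Wiberg bond order between the path's two ends. The barrier comes to 39.4 kcal/mol, the reaction energy to +0.6 kcal/mol. The saddle point has C2-C4 at 1.77 Å (bond order 0.62) and C3-O5 at 2.19 Å (bond order 0.28). At the saddle point the two breaking bonds have come 53% of their way on the mean; its class, 409 steps computed alike, has a median of 53%, with eight of ten from 50% to 56%: this step lies inside that span. Up to a reaction energy of -0.4 kcal/mol, their median, these steps make up the half with the lower reaction energies, with saddle points at a median of 53%; the other half at 54%: within a point of each other: in this class the two halves do not part; this step is of the half with the higher reaction energies. Taken class by class, 87 classes computed alike: the classes' saddle points lie at a median of 27% in the third with the most downhill median reaction energies (-107.9 kcal/mol to -31.5 kcal/mol), 39% in the middle third, 51% in the third at the uphill end (-9.5 kcal/mol to +39.7 kcal/mol); this step's class, at -0.4 kcal/mol, belongs to the last third; for related steps textbooks know this direction, the more downhill the earlier the saddle point, as the Hammond postulate. Of every 100 steps of this step's class 0 have the bond in C2-C4's place further along at the saddle point, 100 the one in C3-O5's place, and in 0 the two are level or no call can be made; in this step C3-O5 is the further along. A next step of this step's class has 3 points to allow for around the class's median: eight of ten or more of its steps keep within that.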